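One drawing is all the forecaster had: `CC(C)[C:8]#[N+:1][O-:5].CC(C)[C:2]#[CH:9]>>CC(C)[c:8]1[n:1][o:5][c:2](C(C)C)[cH:9]1`. The forecaster reasoned at once that neither reactant would be electronically activated because each carried only a mildly donating isopropyl group. As drawn, from left to right, this step is a 1,3-dipolar cycloaddition of a nitrile oxide to an alkyne. Partner A is `CC(C)[C:8]#[N+:1][O-:5]`, which bears N1, O5 and C8, and partner B is `[CH:9]#[C:2]C(C)C`, which bears C2 and C9. Two bonds must form, C8-C9 and O5-C2, and a ring of five atoms closes.

What else would bear on the height of the climb? The forecaster argued that an alkyne would be a poor partner because its in-plane pi bond lay low and that its linear geometry had to bend. The forecaster judged the barrier from these points. Which contact would be the tighter one at the saddle point? The forecaster reasoned that the carbon end of partner A was the more electrophilic site and that C9 was the more accessible alkyne carbon. From the structures one would expect the carbon-carbon contact to be the shorter one at the saddle point. How far along the path should the saddle point lie? The forecaster reasoned that a strongly exothermic closure should bring it early with both distances still long against their final values.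

Does a saddle point connect the two ends at all? The optimised structure has a single imaginary frequency of 420i cm-1. What has to be known next is the distance between C8 and C9 there. The calculation finds a C8-C9 distance of 2.20 Å at the transition state. The forecast of 2.15 Å for C8-C9 is 0.05 Å shorter than the calculated value and counts as a hit. The same question goes to the oxygen end of the ring, and the answer is an O5-C2 distance of 2.44 Å. The forecast of 2.35 Å for O5-C2 is 0.09 Å shorter than the calculated value and counts as a hit.

Those contacts need a scale, and the product supplies it. The path ends with a C8-C9 distance of 1.43 Å at the product end of the path and an O5-C2 distance of 1.35 Å. Distances alone leave open how far the electrons have moved, so bond orders are needed. Bond orders are Wiberg bond orders in the IAO basis and charges are IAO charges, at B3LYP-D3(BJ)/def2-SVP. The saddle point carries a C8-C9 bond order of 0.27 at the transition state and an O5-C2 bond order of 0.17. Among the bonds already drawn, the computed structure has an N1-O5 bond order of 1.40, a C8-N1 bond order of 2.14 and a C9-C2 bond order of 2.61. The two forming bonds have made 18% of their change in bond order on average. On the place of the saddle point along the path, the blind forecast that the transition state would be early holds: the saddle point is early. Along the path the bonds change in one stage, with a synchronicity of 0.81 at the transition state.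

Has charge crossed from one partner to the other at that point? The calculation assigns a net charge of -0.01 e on partner A at the transition state and a net charge of 0.01 e on partner B at the transition state. Which pairing of frontier orbitals lies closer in energy? The gap from the HOMO of partner A to the LUMO of partner B at B3LYP-D3(BJ)/def2-SVP, 7.8 eV, and the gap from the HOMO of partner B to the LUMO of partner A at B3LYP-D3(BJ)/def2-SVP, 7.9 eV, are about the same.

That leaves the energies, and their terms have to be fixed before any of them is trusted. Here the level is ωB97M-V/def2-TZVP//B3LYP-D3(BJ)/def2-SVP in the gas phase, energies are told in electronic energy and a barrier is measured from the separated molecules, save where something else is named. What does it cost to bring the partners into the shape they have at the saddle point? Distortion comes first, and the electronic distortion energy of partner A at B3LYP-D3(BJ)/def2-SVP in the gas phase, 15.9 kcal/mol, is larger than that of partner B, 5.6 kcal/mol. With the interaction between them brought in, the 15.9 kcal/mol of electronic energy to distort partner A, the 5.6 kcal/mol of electronic energy to distort partner B and the electronic interaction energy of -12.5 kcal/mol between them add up to the barrier of 9.0 kcal/mol in electronic energy above the separated molecules at B3LYP-D3(BJ)/def2-SVP in the gas phase. What lies at the far end of the path? There stands a -85.4 kcal/mol reaction energy at ωB97M-V/def2-TZVP//B3LYP-D3(BJ)/def2-SVP in the gas phase, in electronic energy, between the separate, relaxed molecules of the two sides. One question remains, the height of the climb itself. The calculation arrives at a barrier of 13.7 kcal/mol at ωB97M-V/def2-TZVP//B3LYP-D3(BJ)/def2-SVP in the gas phase, in electronic energy, above the separated molecules. The blind forecast of 13.0 kcal/mol for the barrier in electronic energy above the separated molecules at ωB97M-V/def2-TZVP//B3LYP-D3(BJ)/def2-SVP in the gas phase lies 0.7 kcal/mol under the calculated value and counts as a hit.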